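How high is the barrier when this ring gives up carbon monoxide, and what does its transition state look like?

Let us take it the way a forecaster took it. What the forecaster could see were the structures, the bonds that change, the level and the medium. It could see no number from the calculation, neither an energy nor a length. Begin with the drawing, `C[N:4]1[C:1](=[O:7])[C:6](=O)[CH:2]=[C:9]1C1CCC1`. A five-membered ring holds N4, C1, C6, C2 and C9. N4 carries a methyl group and C9 a cyclobutyl group. C1 bears O7 as a carbonyl oxygen, C6 bears a second carbonyl oxygen, and C2 and C9 share the ring double bond. On the product side stand `C/[N:4]=[C:9](/[CH:2]=[C:6]=O)C1CCC1` and `[C-:1]#[O+:7]`. Two bonds break, N4-C1 and C1-C6, and C1 leaves with O7. In the open chain N4-C9 rises to a double bond, C6-C2 rises to a double bond, and C2-C9 drops to a single bond, while in the departing carbon monoxide C1-O7 rises to a triple bond.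

As drawn, from left to right, this step is a loss of carbon monoxide from a pyrrole-2,3-dione to an imidoylketene.

Here is how the forecaster went on from that drawing. The forecaster reasoned that C1-C6 would be a weak bond, since each carbon already bears a polarized double bond to oxygen and the two dipoles would repel. It expected C1-C6 to be essentially broken at the transition state. The forecaster argued that N4-C1 should be strengthened by lone-pair donation from nitrogen into the C1 carbonyl. It expected N4-C1 to be only moderately elongated. The forecaster reasoned that an uphill step with an amide bond to break should push the barrier up. The forecaster concluded that the transition state should sit roughly midway along the path.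

Now we can look at the molecule itself, one question at a time. Start with the two bonds that must go. The path starts from a ring with an N4-C1 distance of 1.39 Å at the reactant end of the path and a C1-C6 distance of 1.57 Å. The optimised saddle point has an N4-C1 distance of 2.08 Å at the transition state. For that bond, the forecast of 1.72 Å for N4-C1 was 0.36 Å too short. The other breaking bond shows a C1-C6 distance of 2.36 Å. The forecast of 2.15 Å for C1-C6 was 0.21 Å too short.

This structure is a genuine saddle point, with a single imaginary frequency of 200i cm-1. N4-C1 makes up 37% of the stretching of the two breaking bonds in the imaginary mode, and C1-C6 makes up 63% of the stretching of the two breaking bonds in the imaginary mode.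

Now for the energy of the step. Energies are given in electronic energy at ωB97M-V/def2-TZVP//B3LYP-D3(BJ)/def2-SVP in the gas phase, unless something else is named, and a barrier is counted from the minimum at the reactant end of the path. The step comes with a reaction energy of 32.2 kcal/mol in electronic energy between the minima at the two ends of the path at ωB97M-V/def2-TZVP//B3LYP-D3(BJ)/def2-SVP in the gas phase. Reaching the saddle point takes a 45.6 kcal/mol barrier in electronic energy above the minimum at the reactant end of the path at ωB97M-V/def2-TZVP//B3LYP-D3(BJ)/def2-SVP in the gas phase. The blind forecast of 40.0 kcal/mol for the barrier in electronic energy above the minimum at the reactant end of the path at ωB97M-V/def2-TZVP//B3LYP-D3(BJ)/def2-SVP in the gas phase was 5.6 kcal/mol too low.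

That leaves the look of the transition state. The bond orders are of Wiberg's kind, in the IAO basis and the charges are IAO charges, at B3LYP-D3(BJ)/def2-SVP. The two breaking bonds show an N4-C1 bond order of 0.33 at the transition state and a C1-C6 bond order of 0.20. In the chain that remains, the computed structure has an N4-C9 bond order of 1.70, a C6-C2 bond order of 1.54 and a C2-C9 bond order of 1.13. The departing carbon monoxide carries a C1-O7 bond order of 2.31. The carbon that leaves has a charge of 0.37 e on C1 at the reactant end of the path and a charge of 0.15 e on C1 at the transition state. On C6 the same comparison sets a charge of 0.31 e on C6 at the reactant end of the path beside a charge of 0.45 e on C6 at the transition state. Along the path the bonds change in one stage, with a synchronicity of 0.97 at the transition state. N4-C1 has covered 73% of the way to its product bond order at the transition state, and C1-C6 has covered 77% of the way to its product bond order. On average the two breaking bonds stand at 75% of their change in bond order. On its position along the path, the blind forecast that the transition state would be central does not hold: the transition state is late.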